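In `CO/[CH:8]=[CH:1]/CCC/[CH:6]=[CH:5]/[C:4](C(F)(F)F)=[CH2:3]>>CO[C@@H:8]1[CH2:3][C:4](C(F)(F)F)=[CH:5][C@@H:6]2CCC[C@H:1]21`, the bonds to be made are C3-C8 and C6-C1, and the bonds that give up order are C3-C4, C5-C6 and C8-C1, each a double bond in the reactant.

As drawn, from left to right, this step is an intramolecular Diels-Alder reaction.

The reactant is one open carbon chain with three double bonds and a methoxy group at one end. C3-C4 and C5-C6 are joined through C4-C5 and make up the diene, whose termini are C3 and C6. The third double bond, C8-C1, is the dienophile. A tether of three methylene groups links C1 to C6, so diene and dienophile belong to the same molecule.

The reacting atoms carry the following groups. C3 is a methylene end with two hydrogens. C4, an inner atom of the diene, bears the trifluoromethyl group, and C5, the other inner atom, bears one hydrogen. C6 bears one hydrogen and one end of the tether. C1 bears one hydrogen and the other end of the tether. C8 bears one hydrogen and the methoxy group, attached through its oxygen. The new bond C6-C1 therefore joins the two carbons that hold the tether, and the new bond C3-C8 joins the methylene end to the carbon with the methoxy group.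

In the product, C3-C4 drops to a single bond, C5-C6 drops to a single bond, C8-C1 drops to a single bond, and C4-C5 rises to a double bond. No atom enters or leaves, and reactant and product are isomers.

The product holds two fused carbocycles. The six-membered ring runs through C8, C3, C4, C5, C6 and C1, and its one double bond is C4-C5, with the trifluoromethyl group on C4. The tether closes a five-membered ring with C6 and C1, and the two rings share C6-C1. C3 is now a ring methylene group between C4 and C8. The methoxy group sits on C8, next to C1. C8, C6 and C1 are the three stereocentres drawn in the product.

Counted from the minimum at the reactant end of the path, the energies are electronic, at B3LYP-D3(BJ)/def2-SVP in the gas phase; how far a bond has come is measured by the share made of its change in Wiberg bond order from end to end of the path. The barrier comes to 25.9 kcal/mol, the reaction energy to -30.5 kcal/mol. At the saddle point C3-C8 measures 2.26 Å (bond order 0.35) and C6-C1 measures 2.17 Å (bond order 0.38). On the mean the two forming bonds have come 37% of their way at the saddle point; the 166 steps of its class computed alike show a median of 35%, eight of ten between 33% and 38%: this step lies at the upper edge of that span, within a point of its end. Cut in two at their median reaction energy, -36.3 kcal/mol, these steps part so: the more downhill half has its saddle points at a median of 34%, the other half at 37%: in this class the bonds have come less far at the saddle points of the more downhill steps; this step is of the less downhill half. Beside two other classes computed alike, from the most downhill on, each with its median reaction energy and the median of how far the bonds have come at its saddle points: this step's class, 166 steps: -36.3 kcal/mol, 35%; a 1,3-dipolar cycloaddition of a nitrone to an alkene, 415 steps: -20.9 kcal/mol, 39%; a loss of dihydrogen from a five-membered ring (a 1,4-elimination across the ring), 128 steps: +10.1 kcal/mol, 47%. Eight of ten or more of the steps of this step's class keep within 3 points of its median; allow for as much on a next step of the class; less far the more downhill that next step is.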